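The question: how high is the barrier of the step `C[CH:3]1[NH:9][C:6]1(C)[C:5](O)=[O:1]>>C/[CH:3]=[N:9]/[C:6](C)=[C:5](O)[OH:1]`, and what does its transition state look like?

The forecaster could see the structures and the list of bonds that change, and it could see no number of the calculation. The reactant is `C[CH:3]1[NH:9][C:6]1(C)[C:5](=[O:1])O`. Its three-membered ring holds C3, N9 and C6. C3 bears a methyl group and N9 bears H9. C6 bears a second methyl group and the carboxyl carbon C5, whose carbonyl oxygen is O1. The product is `C/[CH:3]=[N:9]/[C:6](C)=[C:5](O)[OH:1]`. The ring bond C6-C3 breaks, and N9-H9 breaks as well. H9 goes over to O1, where O1-H9 forms. Two bonds break in this step and one forms. C3-N9 rises to a double bond, C5-C6 rises to a double bond, and C5-O1 drops to a single bond. The hydroxyl group on C5 and both methyl groups keep their places in the drawing.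

The forecaster reasoned that opening the three-membered ring and gaining conjugation between the new imine and the enediol would lower the cost of breaking C6-C3. It reasoned that the hydrogen shift would cost energy of its own through a compact, bent arrangement. It argued that a carbon-carbon bond and a nitrogen-hydrogen bond lost in one step should still be costly. The forecaster concluded that the barrier should lie above that of ordinary tautomerizations and below that of a simple homolysis. For the geometry it expected C6-C3 to be stretched at the transition state yet not severed. It expected N9-H9 to be elongated, with H9 closer to N9 than to O1 and only partway across. The forecaster concluded that the transition state would be central, roughly midway between reactant and product.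

Now to the calculation: energies are given in electronic energy at ωB97M-V/def2-TZVP//B3LYP-D3(BJ)/def2-SVP in the gas phase, unless something else is named, and a barrier is counted from the minimum at the reactant end of the path. The step as a whole comes with a reaction energy of 10.9 kcal/mol in electronic energy between the minima at the two ends of the path at ωB97M-V/def2-TZVP//B3LYP-D3(BJ)/def2-SVP in the gas phase. For the saddle point itself, the barrier in electronic energy above the minimum at the reactant end of the path in the gas phase, always with the saddle point and the minima on both sides as optimised at B3LYP-D3(BJ)/def2-SVP, comes to 63.7 kcal/mol at B3LYP-D3(BJ)/def2-SVP, 67.4 kcal/mol at M06-2X/def2-TZVP and 67.1 kcal/mol at ωB97M-V/def2-TZVP. The blind forecast of 50.0 kcal/mol for the barrier in electronic energy above the minimum at the reactant end of the path at ωB97M-V/def2-TZVP//B3LYP-D3(BJ)/def2-SVP in the gas phase was 17.1 kcal/mol too low.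

The ring bond is the next thing to look at. The reactant has a C6-C3 distance of 1.51 Å at the reactant end of the path, and the optimised saddle point has a C6-C3 distance of 1.89 Å at the transition state. The forecast of 2.15 Å for C6-C3 was 0.26 Å too long.

The nitrogen end of the hydrogen transfer comes next. Here the path opens with an N9-H9 distance of 1.02 Å at the reactant end of the path, and the saddle point carries an N9-H9 distance of 1.63 Å at the transition state. The forecast of 1.35 Å for N9-H9 was 0.28 Å too short. At the oxygen end, the structure has an O1-H9 distance of 1.06 Å, and the path closes with an O1-H9 distance of 0.99 Å at the product end of the path. The forecast that H9 would be closer to N9 than to O1 at the transition state does not hold: it is closer to O1.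

How far has each bond changed? For that measure, by bond order is meant the Wiberg bond order in the IAO basis, by charge the IAO charge, at B3LYP-D3(BJ)/def2-SVP. The three bonds that form or break show an O1-H9 bond order of 0.62 at the transition state, an N9-H9 bond order of 0.22 and a C6-C3 bond order of 0.43. The bond order of C6-C3 at the transition state, 0.43, is larger than that of N9-H9, 0.22. The three bonds between heavy atoms that change in order show a C3-N9 bond order of 1.36 at the transition state, a C5-C6 bond order of 1.35 and a C5-O1 bond order of 1.22. Charges come next: the path starts from a charge of 0.25 e on H9 at the reactant end of the path, and the saddle point has a charge of 0.33 e on H9 at the transition state. On the nitrogen, the same two points give a charge of -0.41 e on N9 at the reactant end of the path and a charge of -0.49 e on N9 at the transition state.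

What remains is the position of the saddle point along the path. The path runs in one stage. Along the path N9-H9 and O1-H9 change together, and N9-H9 and O1-H9 are about equally far along at the transition state. N9-H9 has made 85% of its change in bond order at the transition state, and O1-H9 has made 83% of its change in bond order. C6-C3 has made 55% of its change in bond order. At the transition state, N9-H9 is further along than C6-C3, and O1-H9 is further along than C6-C3 at the transition state. On average the three forming and breaking bonds stand at 74% of their change in bond order at the transition state. The blind forecast that the transition state would be central does not hold: the transition state is late.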